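`O=[C:7]1[C@H:3]2[C@H](c3c(F)c(F)c(F)c(F)c3F)C[C@H:5]([CH:9]=[CH:8]2)[O:6]1`

The carbonyl carbon C7 is joined to C3 and to the ring oxygen O6, and O6 is joined in turn to C5. The carbon next to C3 bears the pentafluorophenyl group, the carbon next to C5 is a methylene, and C8 and C9, joined by a double bond, link C3 to C5 on the other side. The step as drawn is `O=[C:7]1[C@H:3]2[C@H](c3c(F)c(F)c(F)c(F)c3F)C[C@H:5]([CH:9]=[CH:8]2)[O:6]1>>O=[C:7]=[O:6].Fc1c(F)c(F)c([C@@H]2C[CH:5]=[CH:9][CH:8]=[CH:3]2)c(F)c1F`. As drawn, from left to right, this step is a retro-Diels-Alder loss of carbon dioxide from the bicyclic adduct of a 2-pyrone and an alkene.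

Two bonds break, C3-C7 and C5-O6, and the atoms C7 and O6 leave as carbon dioxide, in which O6-C7 rises to a double bond. In the ring that remains, C3-C8 and C9-C5 rise to double bonds and C8-C9 drops to a single bond.

The forecaster reasoned that breaking these bonds in one concerted event should cost less than breaking a bond homolytically. It expected the release of the bicyclic framework and the formation of carbon dioxide to outweigh the sigma bonds lost, and it expected the products to lie below the reactant in electronic energy.

Unless something else is named, an energy here is an electronic energy at ωB97M-V/def2-TZVP on geometries from B3LYP-D3(BJ)/def2-SVP in the gas phase, and a barrier is counted from the reactant at its lowest located minimum. For the saddle point of this step, the calculation finds a barrier of 38.0 kcal/mol in electronic energy above the reactant at its lowest located minimum at ωB97M-V/def2-TZVP//B3LYP-D3(BJ)/def2-SVP in the gas phase. The blind forecast of 31.0 kcal/mol for the barrier in electronic energy above the reactant at its lowest located minimum at ωB97M-V/def2-TZVP//B3LYP-D3(BJ)/def2-SVP in the gas phase was 7.0 kcal/mol too low.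

Other kinds of energy can be quoted for the same saddle point. Zero-point energy brings the first of them, a barrier of 35.3 kcal/mol in electronic energy with zero-point energy above the reactant at its lowest located minimum at ωB97M-V/def2-TZVP//B3LYP-D3(BJ)/def2-SVP in the gas phase. The enthalpy entry is a barrier of 35.7 kcal/mol in enthalpy above the reactant at its lowest located minimum at ωB97M-V/def2-TZVP//B3LYP-D3(BJ)/def2-SVP in the gas phase. The next quantity is the one that transition-state theory places in the exponent of a rate constant. In the harmonic treatment, the step has a barrier of 34.6 kcal/mol in free energy (harmonic, 1 atm) above the reactant at its lowest located minimum at ωB97M-V/def2-TZVP//B3LYP-D3(BJ)/def2-SVP in the gas phase. Treating the low modes after Grimme gives a barrier of 34.8 kcal/mol in free energy (low modes after Grimme, 1 atm) above the reactant at its lowest located minimum at ωB97M-V/def2-TZVP//B3LYP-D3(BJ)/def2-SVP in the gas phase. The change of standard state then gives a barrier of 34.6 kcal/mol in free energy (harmonic, 1 M) above the reactant at its lowest located minimum at ωB97M-V/def2-TZVP//B3LYP-D3(BJ)/def2-SVP in the gas phase and a barrier of 34.8 kcal/mol in free energy (low modes after Grimme, 1 M) above the reactant at its lowest located minimum at ωB97M-V/def2-TZVP//B3LYP-D3(BJ)/def2-SVP in the gas phase.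

The functional and basis set are the next choice. Across the levels, keeping the structures of the saddle point and of the minima on both sides as B3LYP-D3(BJ)/def2-SVP gave them, the barrier in electronic energy above the reactant at its lowest located minimum in the gas phase is 31.4 kcal/mol at B3LYP-D3(BJ)/def2-SVP, 38.1 kcal/mol at M06-2X/6-311+G(d,p), 36.6 kcal/mol at PBE0-D3(BJ)/def2-SVP, 36.0 kcal/mol at ωB97X-D/def2-TZVP and 38.0 kcal/mol at ωB97M-V/def2-TZVP. Set against the level of the geometry, in electronic energy in the gas phase, the change from B3LYP-D3(BJ)/def2-SVP to M06-2X/6-311+G(d,p)//B3LYP-D3(BJ)/def2-SVP raises the barrier, counted from the reactant at its lowest located minimum, by 6.7 kcal/mol. Likewise, in electronic energy in the gas phase, the change from B3LYP-D3(BJ)/def2-SVP to PBE0-D3(BJ)/def2-SVP//B3LYP-D3(BJ)/def2-SVP raises the barrier, counted from the reactant at its lowest located minimum, by 5.2 kcal/mol. In the same comparison, in electronic energy in the gas phase, the change from B3LYP-D3(BJ)/def2-SVP to ωB97X-D/def2-TZVP//B3LYP-D3(BJ)/def2-SVP raises the barrier, counted from the reactant at its lowest located minimum, by 4.6 kcal/mol.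

Continuum solvent enters last. Going from the gas phase to a conductor-like polarizable continuum model of toluene at B3LYP-D3(BJ)/def2-SVP, in electronic energy, lowers the barrier, counted from the reactant at its lowest located minimum, by 1.2 kcal/mol, and going from the gas phase to the SMD (solvation model based on density) continuum model of toluene at B3LYP-D3(BJ)/def2-SVP, in electronic energy, moves the barrier, counted from the reactant at its lowest located minimum, by 1.0 kcal/mol, which counts as about the same. On the same footing, going from the gas phase to a conductor-like polarizable continuum model of acetonitrile at B3LYP-D3(BJ)/def2-SVP, in electronic energy, lowers the barrier, counted from the reactant at its lowest located minimum, by 2.4 kcal/mol, and going from the gas phase to the SMD (solvation model based on density) continuum model of acetonitrile at B3LYP-D3(BJ)/def2-SVP, in electronic energy, lowers the barrier, counted from the reactant at its lowest located minimum, by 2.0 kcal/mol.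

The step ends in carbon dioxide and the diene. It shows a reaction energy in electronic energy between the minima at the two ends of the path at ωB97M-V/def2-TZVP//B3LYP-D3(BJ)/def2-SVP in the gas phase that comes to -6.0 kcal/mol. It also shows a reaction energy in electronic energy between the separate, relaxed molecules of the two sides at ωB97M-V/def2-TZVP//B3LYP-D3(BJ)/def2-SVP in the gas phase that comes to -3.9 kcal/mol. The blind forecast of -14.0 kcal/mol for the reaction energy in electronic energy between the separate, relaxed molecules of the two sides at ωB97M-V/def2-TZVP//B3LYP-D3(BJ)/def2-SVP in the gas phase was 10.1 kcal/mol too low.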